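`C[C@@H:3]1[CH:2]=[C:5](c2cccc(F)c2)[CH2:6][C:1]1=[O:9]`

How high is the barrier when this ring ketone gives off carbon monoxide, and how much does that figure depend on the calculation behind it?

Let us take it slowly, starting with the groups on and next to the reacting atoms: a methyl group and a hydrogen sit on C3, one hydrogen on C2, a fluorophenyl group on C5, two hydrogens on C6, and the carbonyl oxygen O9 on C1, as the drawing shows: `C[C@@H:3]1[CH:2]=[C:5](c2cccc(F)c2)[CH2:6][C:1]1=[O:9]>>C/[CH:3]=[CH:2]\[C:5](c1cccc(F)c1)=[CH2:6].[C-:1]#[O+:9]`. The step drawn here, read from left to right, is a cheletropic loss of carbon monoxide from a cyclic ketone to a diene.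

The reactant, `C[C@@H:3]1[CH:2]=[C:5](c2cccc(F)c2)[CH2:6][C:1]1=[O:9]`, has a five-membered ring made of C1, C3, C2, C5 and C6. C1 is the ketone carbon, and its two ring neighbours are C3 and C6. C3 is a stereocentre bearing the methyl group, while C6 is a plain methylene. The double bond of this ring is C2-C5, and it lies opposite C1. On the phenyl ring, the fluorine stands meta to the bond that joins the ring to C5.

Two bonds break: C3-C1 and C6-C1. These are the only links between C1 and the rest of the ring, so C1 leaves with O9 alone. C1-O9, a double bond in the ketone, is drawn as a triple bond in `[C-:1]#[O+:9]`, with a formal negative charge on C1 and a formal positive charge on O9.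

The other product, `[CH2:6]=[C:5](/[CH:2]=[CH:3]\C)c1cccc(F)c1`, is an open chain. C3-C2 rises to a double bond, C5-C6 rises to a double bond, and C2-C5 drops to a single bond. C3 now bears its methyl group and one hydrogen and is no longer a stereocentre. The double bond at C3 is drawn cis, with the methyl group and C5 on the same side. C6 is now a terminal methylene, and C5 bears the fluorophenyl group on an inner carbon of the diene.

Electronic energies in the gas phase, barriers from the reactant at its lowest located minimum; both levels on geometries from B3LYP-D3(BJ)/def2-SVP. 58.0 kcal/mol at B3LYP-D3(BJ)/def2-SVP, 53.9 kcal/mol at B3LYP-D3(BJ)/def2-TZVP: this step's barrier moves by -4.1 kcal/mol between the two. The class's own record, 378 steps computed alike: a median move of -3.5 kcal/mol, eight of ten from -4.0 kcal/mol to -2.7 kcal/mol: this step lies under the lower end of that span. The barrier at B3LYP-D3(BJ)/def2-SVP with the class's median added came within 0.8 kcal/mol of the barrier at B3LYP-D3(BJ)/def2-TZVP in eight of ten or more of these steps: allow for as much on a next step of the class. For this step the sum is 54.5 kcal/mol and the barrier at B3LYP-D3(BJ)/def2-TZVP 53.9 kcal/mol: 0.6 kcal/mol apart, within the allowance.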